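What sits on the reacting atoms, before anything is computed? The step as drawn is `CC(C)(C)OC(=O)[CH:8]=[N+:6]=[N-:3].c1coc([C:1]#[CH:2])n1>>CC(C)(C)OC(=O)[C@H:8]1[N:6]=[N:3][C:1](c2ncco2)=[CH:2]1`. C8 carries one hydrogen and a tert-butyl ester group, and it is bonded to N6, which is bonded in turn to the terminal N3. On the alkyne, C2 carries one hydrogen, while C1 carries an oxazole ring. As drawn, from left to right, this step is a 1,3-dipolar cycloaddition of a diazo compound to an alkyne. Partner A is `CC(C)(C)OC(=O)[CH:8]=[N+:6]=[N-:3]`, which bears N3, N6 and C8, and partner B is `[CH:2]#[C:1]c1ncco1`, which bears C1 and C2.

What has to change? Two bonds form, C8-C2 and N3-C1, and they close a ring of five atoms. In the same drawing, C8-N6 drops to a single bond and C2-C1 drops to a double bond.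

Which of the two new bonds would be further along at the saddle point? The forecaster reasoned that the two ends of each partner would differ in polarity. It reasoned that C8 would be the nucleophilic end of the dipole and N3 the poorer nucleophile. The forecaster thought the oxazole ring would pull density toward itself and leave C2 as the natural acceptor. The forecaster concluded that C8-C2 would be the more advanced bond, with N3-C1 clearly longer. It expected the conjugating ring on the alkyne to ease the barrier.

What does the geometry have to say? The optimised saddle point has C8-C2 at 2.09 Å and N3-C1 at 2.40 Å at the transition state. The forecast of 2.25 Å for C8-C2 is 0.16 Å longer than the calculated value. On the nitrogen side, the forecast of 2.55 Å for N3-C1 is 0.15 Å longer than the calculated value and counts as a hit. For scale, the finished ring has C8-C2 at 1.49 Å at the product end of the path and N3-C1 at 1.43 Å.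

How far has each bond come, then? Charges are IAO charges and bond orders are Wiberg bond orders in the IAO basis, at B3LYP-D3(BJ)/def2-SVP. The bond order of C8-C2 at the transition state, 0.39, is larger than that of N3-C1, 0.23. Measured over the whole path, C8-C2 has made 38% of its change in bond order at the transition state, and N3-C1 has made 21% of its change in bond order. The blind forecast that C8-C2 would be further along than N3-C1 at the transition state holds: at the transition state, N3-C1 is less advanced than C8-C2.

Does the path pause anywhere on the way? Along the path C8-C2 changes before N3-C1. The path has a single stage, and the saddle point is early.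

Which partner supplies electrons at that point? Partner A has given up 0.13 e of charge at the transition state, and partner B has taken up 0.13 e of charge at the transition state.

What does it cost to bend each partner into shape? The setting, unless another is named: electronic energy, ωB97M-V/def2-TZVP//B3LYP-D3(BJ)/def2-SVP, the gas phase, with a barrier measured from the separated molecules. The electronic distortion energy of partner B at B3LYP-D3(BJ)/def2-SVP in the gas phase, 9.8 kcal/mol, is smaller than that of partner A, 20.9 kcal/mol. Against this stands an electronic interaction energy of -18.0 kcal/mol between the two distorted partners at the transition state at B3LYP-D3(BJ)/def2-SVP in the gas phase.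

How high is the barrier, and how much does the answer hang on the method? Level after level on the same structures (the saddle point and the minima on both sides, from B3LYP-D3(BJ)/def2-SVP), the barrier in electronic energy above the separated molecules in the gas phase reads 12.6 kcal/mol at B3LYP-D3(BJ)/def2-SVP, 19.7 kcal/mol at B3LYP/6-31G(d), 15.9 kcal/mol at M06-2X/6-31G(d), 11.7 kcal/mol at PBE0-D3(BJ)/def2-SVP and 17.1 kcal/mol at ωB97M-V/def2-TZVP. The blind forecast of 17.5 kcal/mol for the barrier in electronic energy above the separated molecules at ωB97M-V/def2-TZVP//B3LYP-D3(BJ)/def2-SVP in the gas phase lies 0.4 kcal/mol over the calculated value and counts as a hit.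

And where does the step end? The end point comes as a reaction energy of -50.9 kcal/mol between the separate, relaxed molecules of the two sides, in electronic energy at ωB97M-V/def2-TZVP//B3LYP-D3(BJ)/def2-SVP in the gas phase.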